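A: Take `CO[C:4]1=[C:9](COC(C)=O)[CH2:5][S:2](=O)(=O)[CH2:3]1>>CO[C:4]([C:9](COC(C)=O)=[CH2:5])=[CH2:3].O=[S:2]=O`. Here C5-S2 and C3-S2 both break. The sulfur atom S2 leaves with its two oxygens, and the ring of five atoms opens.

B: And the carbons that remain?

A: C5-C9 rises to a double bond. C4-C3 rises to a double bond. C9-C4 drops to a single bond. The methoxy group stays on C4, and the acetoxymethyl group stays on C9.

B: As drawn, from left to right, this step is a cheletropic loss of sulfur dioxide from a 3-sulfolene to a diene.

A: The saddle point and the minima on both sides were optimised at B3LYP-D3(BJ)/def2-SVP. Every other level here is a single point on those geometries.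

B: Two things are open, then. How high is the barrier at the level of the geometries, and what does each other level give for the same saddle point?

A: The level is B3LYP-D3(BJ)/def2-SVP in the gas phase and the energies are given in electronic energy, unless something else is named; a barrier is counted from the reactant at its lowest located minimum. For this saddle point the calculation finds a barrier in electronic energy above the reactant at its lowest located minimum at B3LYP-D3(BJ)/def2-SVP in the gas phase that comes to 15.0 kcal/mol.

B: Now ωB97X-D/def2-SVP on those geometries: what comes out?

A: That single point yields a barrier in electronic energy above the reactant at its lowest located minimum at ωB97X-D/def2-SVP//B3LYP-D3(BJ)/def2-SVP in the gas phase that comes to 23.7 kcal/mol.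

B: And ωB97X-D/6-311+G(d,p), the other single point?

A: Here the same saddle point carries a barrier in electronic energy above the reactant at its lowest located minimum at ωB97X-D/6-311+G(d,p)//B3LYP-D3(BJ)/def2-SVP in the gas phase that comes to 25.3 kcal/mol.

B: Now the other end of the step, the diene `C=C(COC(C)=O)C(=C)OC` and the sulfur dioxide `O=S=O`. What is the reaction energy at each level?

A: Starting from the level of the geometries, the step carries a reaction energy in electronic energy between the separate, relaxed molecules of the two sides at B3LYP-D3(BJ)/def2-SVP in the gas phase that comes to 6.7 kcal/mol.

B: And the two single points, in the same order?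

A: The first has a reaction energy in electronic energy between the separate, relaxed molecules of the two sides at ωB97X-D/def2-SVP//B3LYP-D3(BJ)/def2-SVP in the gas phase that comes to 11.0 kcal/mol. The second has a reaction energy in electronic energy between the separate, relaxed molecules of the two sides at ωB97X-D/6-311+G(d,p)//B3LYP-D3(BJ)/def2-SVP in the gas phase that comes to 11.3 kcal/mol.

B: Back to the barriers. How far does each single point stand from the level of the geometries?

A: Set against B3LYP-D3(BJ)/def2-SVP, ωB97X-D/def2-SVP//B3LYP-D3(BJ)/def2-SVP raises the barrier, counted from the reactant at its lowest located minimum, by 8.7 kcal/mol, both in electronic energy in the gas phase.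

B: And the other one?

A: Set against B3LYP-D3(BJ)/def2-SVP, ωB97X-D/6-311+G(d,p)//B3LYP-D3(BJ)/def2-SVP raises the barrier, counted from the reactant at its lowest located minimum, by 10.3 kcal/mol, both in electronic energy in the gas phase.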